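`c1(-c2ccccc2)nc(SCCCCC(=O)N(c2c(N)ncn[c:6]2)C[CH:2]=[CH2:9])[nH]c(=O)c1`

A: Look at the bonds C2-C6 and C9-C2 in `c1(-c2ccccc2)nc(SCCCCC(=O)N(c2c(N)ncn[c:6]2)C[CH:2]=[CH2:9])[nH]c(=O)c1>>c1ccc(cc1)-c1cc(=O)[nH]c(n1)SCCCCC(N1c2c(ncn[c:6]2[C@H:2](C1)[CH2:9])N)=O`. C2-C6 forms, and C9-C2 turns into a single bond.

B: Does anything break?

A: No bond breaks as drawn. The step is an attack of an aryl radical on an allyl group that closes a five-membered ring.

B: What sits on the reacting atoms?

A: C6 is the ring carbon with the open valence, between a ring nitrogen and the ring carbon that bears the amide nitrogen. That carbon's other ring neighbour bears the amino group. C2 is the inner alkene carbon, joined through a methylene group to the same amide nitrogen. C9 is the terminal methylene.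

B: And in the product?

A: C2 is a ring carbon that bears C9, and C9 is a methylene end with the open valence.

B: How close are C2 and C6 in the transition structure, and how long is C9-C2 there?

A: The saddle point shows C2-C6 at 2.20 Å at the saddle and a C9-C2 distance of 1.35 Å in the transition structure.

B: What does C9-C2 measure on either side of it?

A: The reactant has C9-C2 at 1.32 Å at the reactant end of the path. The product has C9-C2 of length 1.48 Å at the product end, beside a C2-C6 separation of 1.53 Å at the product end.

B: How large is the barrier?

A: One note on the setting: the zero is the starting minimum, in gas-phase free energy (298 K, 1 atm, Grimme's treatment of low modes). The neural network potential OrbMol v2 produced the energies and coordinates. The step has a barrier that comes to 10.9 kcal/mol. The barrier comes from a single starting conformer.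

B: And the balance of the step?

A: The computation yields a reaction energy of -19.7 kcal/mol from start to end of the path. The potential stands in for ωB97M-V/def2-TZVPD.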